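How high is the climb in this one step? Look at the drawing first: `C[C:5]([O:3][CH2:2][C:6](C(F)F)=[CH2:4])=[S:8]>>C[C:5](=[O:3])[S:8][CH2:4][C:6](C(F)F)=[CH2:2]`. The step drawn here, read from left to right, is a [3,3] rearrangement of an O-allylic thiono compound to the S-allylic thiolo compound, drawn as one step.

Now read the structures with me. What hangs on what? In the reactant, O3 joins C2 to C5, and C5 carries a methyl group and a double bond to S8. C6 carries the difluoromethyl group and stands between C2 and the methylene end C4.

Which bonds have to change? S8-C4 forms and O3-C2 breaks. In the same step, C5-O3 rises to a double bond, S8-C5 drops to a single bond, C2-C6 rises to a double bond and C6-C4 drops to a single bond. Follow those atoms round and you pass S8, C5, O3, C2, C6 and C4. At the transition state they form a ring of six atoms, in a chair.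

How long are the two key bonds at that point? The optimised structure has lengths of 2.55 Å for S8-C4 and 1.87 Å for O3-C2 at the transition state. How far has each one come? For that question, bond orders are Wiberg bond orders in the IAO basis and charges are IAO charges, at B3LYP-D3(BJ)/def2-SVP. You find that S8-C4 has covered 32% of the way to its product bond order at the transition state, and that O3-C2 has covered 51% of the way to its product bond order. Put the two side by side: O3-C2 is further along than S8-C4 at the transition state.

And the four bonds that shift between single and double? Here you meet C5-O3 with a bond order of 1.42 at the transition state and S8-C5 with a bond order of 1.42. Beside them stand C2-C6 with a bond order of 1.32 and C6-C4 with a bond order of 1.54.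

What about the charge on the oxygen? O3 carries -0.29 e on O3 at the reactant end of the path and then -0.39 e on O3 at the transition state.

Where between reactant and product are you at this point? The saddle point is central, and along the path the bonds change in one stage.

Now for the height of the climb: what follows is free energy (harmonic, 1 M) at PBE0-D3(BJ)/def2-TZVP on geometries from B3LYP-D3(BJ)/def2-SVP in the gas phase, with each barrier counted from the minimum at the reactant end of the path, wherever nothing else is named. The calculation arrives at a barrier of 28.7 kcal/mol above the minimum at the reactant end of the path, in free energy (harmonic, 1 M) at PBE0-D3(BJ)/def2-TZVP//B3LYP-D3(BJ)/def2-SVP in the gas phase. Where does the step end? It closes with a -17.5 kcal/mol reaction energy between the minima at the two ends of the path, in free energy (harmonic, 1 M) at PBE0-D3(BJ)/def2-TZVP//B3LYP-D3(BJ)/def2-SVP in the gas phase.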